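The step as drawn: `c1ccc(cc1)-n1[c:3](c(c(n1)C)/C=N/NC(=O)c1c(C)n(nn1)-c1ccc([N+]([O-])=O)cc1)[Cl:9].C[S-:7]>>c1(ccccc1)-n1nc(C)c(/C=N/NC(=O)c2nnn(-c3ccc(cc3)[N+]([O-])=O)c2C)[c:3]1[S:7]C.[Cl-:9]`. Begin with the neighbours of the reacting carbon. C3 carries Cl9 and stands in an aromatic ring, between the nitrogen that bears the phenyl group and the ring carbon that bears the side chain with its carbon-nitrogen double bond. That ring has five members, two of them nitrogen. The side chain runs on to a carbonyl group and a second ring, which bears a nitrophenyl group. The other reactant is small: a methyl group on S7, which carries the negative formal charge as drawn. The drawing shows an attack of an anion at an aromatic carbon that carries a halogen.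

At C3, the drawn structures require this: C3-S7 forms and C3-Cl9 breaks. What has to be known before any energy is mentioned? How long are these two bonds at the saddle point, and how does the breaking one compare with its length in the reactant? For the bond that breaks, the optimised structures show C3-Cl9 of length 1.70 Å at the path's reactant end. Beside it stands C3-S7 at 2.64 Å and C3-Cl9 at 1.74 Å at the transition state. The new bond in the product appears with C3-S7 at 1.76 Å at the path's end.

Distances are one measure; for a second one, bond orders (Wiberg) and charges come from GFN2-xTB. At the saddle point the computation shows a bond order of 0.18 for C3-S7 at the saddle point and a bond order of 0.96 for C3-Cl9. Which partner gives up charge, and which receives it? The methanethiolate has given up charge at the saddle point, and the substrate has taken up charge at the transition state.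

Only now comes the question of height. The origin of both energies and geometries is OrbMol v2, a neural network potential. For the energies, the scale is gas-phase free energy (298 K and 1 atm, Grimme's treatment of low modes), from the two partners' complex, except where stated. The computed step has a barrier that comes to 4.6 kcal/mol. And where does the step finish in energy? The products lie at a -34.0 kcal/mol reaction energy between the minima at either end, the products lying together as one complex. The barrier rests on a single starting conformer. The potential approximates ωB97M-V/def2-TZVPD. The energy of the saddle point was lowered by three tenths of a kcal/mol, a correction fitted to DFT on like steps.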